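Let us write the step on the board and stand back from it: `COC(=O)[C:1]1=[C:6](C(F)(F)F)[CH2:8][N:4]=[N:7][CH2:2]1>>COC(=O)[C:1]([C:6](C(F)(F)F)=[CH2:8])=[CH2:2].[N:4]#[N:7]`.

The forecaster thought first of dinitrogen, a molecule so stable that this ring should give it up with a large release of energy. Before we follow that thought, we read what is drawn. The ring has six atoms, which we walk round as C1, C6, C8, N4, N7 and C2. C1 carries the ester group and C6 carries the trifluoromethyl group, and these two carbons share the ring double bond. C8 and C2 are methylene carbons, each bound to one nitrogen, and N4 and N7 are joined by a double bond. The bonds C8-N4 and C2-N7 break. The nitrogen pair leaves as dinitrogen, C8-C6 and C1-C2 rise to double bonds, and C6-C1 drops to a single bond. As drawn, from left to right, this step is a retro-Diels-Alder loss of dinitrogen from a 3,6-dihydropyridazine to a diene.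

Now back to the forecaster's line of thought. The forecaster reasoned that so strong a pull toward the products should place the saddle point on the reactant side. It expected the two breaking bonds to be stretched only moderately beyond a normal length. It thought the nitrogen-nitrogen bond should have moved only a short way toward a triple bond by then. The forecaster judged that the ester and trifluoromethyl groups should influence the barrier only mildly, with neither attached directly to a breaking bond. It expected a definite thermal barrier and guessed one figure for it. The forecaster reasoned that the approximate symmetry of the ring should keep the two breaking bonds nearly equal at the saddle point. It guessed one figure for each, with C2-N7 marginally the shorter on account of the ester's conjugation. The forecaster concluded that the transition state should be early.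

We turn to the calculation now and take the energies to begin with. We fix the convention on the board: energies are given in electronic energy at PBE0-D3(BJ)/def2-TZVP//B3LYP-D3(BJ)/def2-SVP in the gas phase, unless something else is named, and a barrier is counted from the minimum at the reactant end of the path. For the step as a whole we write down a -27.1 kcal/mol reaction energy in electronic energy between the minima at the two ends of the path at PBE0-D3(BJ)/def2-TZVP//B3LYP-D3(BJ)/def2-SVP in the gas phase. And how high is the climb to the saddle point? On the geometries optimised at B3LYP-D3(BJ)/def2-SVP, the saddle point's and those of the minima on both sides, the barrier in electronic energy above the minimum at the reactant end of the path in the gas phase comes to 9.0 kcal/mol at B3LYP-D3(BJ)/def2-SVP, 7.2 kcal/mol at B3LYP-D3(BJ)/def2-TZVP, 10.7 kcal/mol at M06-2X/6-31G(d), 11.2 kcal/mol at ωB97M-V/def2-TZVP and 11.3 kcal/mol at PBE0-D3(BJ)/def2-TZVP. The blind forecast of 31.0 kcal/mol for the barrier in electronic energy above the minimum at the reactant end of the path at PBE0-D3(BJ)/def2-TZVP//B3LYP-D3(BJ)/def2-SVP in the gas phase came out 19.7 kcal/mol too high.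

We take the two breaking bonds next, beginning in the starting ring, which has C8-N4 at 1.51 Å at the reactant end of the path and C2-N7 at 1.50 Å. At the saddle point the optimised structure has C8-N4 at 1.91 Å at the transition state. The forecast of 2.24 Å for C8-N4 came out 0.33 Å too long. Across the ring, the computed structure has C2-N7 at 1.76 Å. The forecast of 2.18 Å for C2-N7 came out 0.42 Å too long.

Let us ask how far each bond has come, and for that we need a definition on the board: by bond order is meant the Wiberg bond order in the IAO basis, by charge the IAO charge, at B3LYP-D3(BJ)/def2-SVP. Along the path the bonds change in one stage. The saddle point carries a C8-N4 bond order of 0.52 at the transition state and a C2-N7 bond order of 0.62. Between the two nitrogens we have an N7-N4 bond order of 2.38. In the carbon frame we have a C8-C6 bond order of 1.32, a C1-C2 bond order of 1.24 and a C6-C1 bond order of 1.45.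

We also note the charges on the nitrogens. The starting ring has N7 with a charge of -0.07 e at the reactant end of the path and N4 with a charge of -0.08 e. The saddle point has N7 with a charge of -0.03 e at the transition state and N4 with a charge of -0.04 e.

One question stays on the board, the position of the saddle point along the path. C8-N4 stands at 44% of its change in bond order, and C2-N7 stands at 35% of its change in bond order. On average the two breaking bonds stand at 39% of their change in bond order. The blind forecast that the transition state would be early holds: this is an early transition state. For steps of this kind the more reliable ωB97M-V/def2-TZVP puts the reaction energy about 9 kcal/mol lower than PBE0-D3(BJ)/def2-TZVP does, which would make it about -36 kcal/mol for this step.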